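A forecaster who sees only `CC[N+:7](=[CH2:4])[O-:3].FC(F)(F)[C:8]1=[CH:1]CCC1>>CC[N:7]1[CH2:4][C@@H:1]2CCC[C@:8]2(C(F)(F)F)[O:3]1` would think at once that the two new bonds should be unequal. As drawn, from left to right, this step is a 1,3-dipolar cycloaddition of a nitrone to an alkene. The ring that holds the reacting double bond sits under the dipole's middle atom, and the group on that ring's reacting carbon points away from that atom. Partner A is `[CH2:4]=[N+:7]([O-:3])CC`, which bears O3, C4 and N7, and partner B is `FC(F)(F)[C:8]1=[CH:1]CCC1`, which bears C1 and C8.

In partner A, N7 carries the ethyl group and a formal positive charge. It is double-bonded to the methylene carbon C4 and single-bonded to O3, which bears the formal negative charge. Partner B is a five-membered carbon ring with a double bond between C1 and C8, and three methylene carbons link C8 back to C1 around that ring. C1 bears one hydrogen, and C8 bears the trifluoromethyl group. Two bonds form, C4-C1 and O3-C8. As drawn, C4-N7 drops to a single bond, and C1-C8 drops to a single bond. The formal charges on N7 and O3 are gone from the drawn product. The new ring holds five atoms, O3, N7, C4, C1 and C8, and it shares the C1-C8 bond with the old carbon ring. C1 keeps its hydrogen and C4 keeps its two, while C8 ends up as a quaternary centre bound to O3.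

The forecaster reasoned from the substituents on those two alkene carbons. It reasoned that C4 should approach C1 closely with little hindrance. The forecaster expected O3 to stay markedly further from C8 at the transition state, given the trifluoromethyl group and the need to bend the ring substituents back. On the barrier, the forecaster argued that the trifluoromethyl group should lower the alkene's empty orbital and help the interaction with the nitrone. It thought that the quaternary carbon and the fused bicyclic system should add a cost to the barrier. The forecaster judged the height of the barrier by balancing these two effects. The forecaster pictured both bonds as partly formed and expected a central transition state.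

The calculation can start from the energy of the whole change. The setting, unless another is named: enthalpy, ωB97M-V/def2-TZVP//B3LYP-D3(BJ)/def2-SVP, the gas phase, with a barrier measured from the separated molecules. The step as a whole comes to a reaction energy of -35.6 kcal/mol at ωB97M-V/def2-TZVP//B3LYP-D3(BJ)/def2-SVP in the gas phase, in enthalpy, between the separate, relaxed molecules of the two sides. The path has a single stage. Reaching its saddle point means reshaping both partners. The electronic distortion energy of partner B at B3LYP-D3(BJ)/def2-SVP in the gas phase, 12.5 kcal/mol, is smaller than that of partner A, 13.7 kcal/mol. The two reshaped partners then meet with an electronic interaction energy of -19.9 kcal/mol between the two distorted partners at the transition state at B3LYP-D3(BJ)/def2-SVP in the gas phase. The 13.7 kcal/mol of electronic energy to distort partner A, the 12.5 kcal/mol of electronic energy to distort partner B and the electronic interaction energy of -19.9 kcal/mol between them add up to the barrier of 6.3 kcal/mol in electronic energy above the separated molecules at B3LYP-D3(BJ)/def2-SVP in the gas phase. The reference value for this step is a barrier of 14.1 kcal/mol at ωB97M-V/def2-TZVP//B3LYP-D3(BJ)/def2-SVP in the gas phase, in enthalpy, above the separated molecules. The blind forecast of 17.0 kcal/mol for the barrier in enthalpy above the separated molecules at ωB97M-V/def2-TZVP//B3LYP-D3(BJ)/def2-SVP in the gas phase lies 2.9 kcal/mol over the calculated value.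

With the energies in place, the inquiry moves to the geometry of the saddle point, one new bond at a time. The new carbon-carbon bond ends at a C4-C1 distance of 1.53 Å at the product end of the path. The optimised structure of the saddle point has a C4-C1 distance of 2.11 Å at the transition state. The forecast of 2.15 Å for C4-C1 is 0.04 Å longer than the calculated value and counts as a hit. The oxygen end of the new ring comes next, with its bond ending at an O3-C8 distance of 1.42 Å at the product end of the path. The saddle point holds the same two atoms at an O3-C8 distance of 2.14 Å at the transition state. The forecast of 2.35 Å for O3-C8 is 0.21 Å longer than the calculated value.

Lengths alone leave open where the saddle point stands on the path, and bond orders address that question. The bond orders are of Wiberg's kind, in the IAO basis and the charges are IAO charges, at B3LYP-D3(BJ)/def2-SVP. The new bonds stand at a C4-C1 bond order of 0.44 at the transition state and an O3-C8 bond order of 0.32. The bonds of the old framework carry a C4-N7 bond order of 1.35, a C1-C8 bond order of 1.43 and an N7-O3 bond order of 1.22. C4-C1 has covered 44% of the way to its product bond order, and O3-C8 has covered 34% of the way to its product bond order. On average the two forming bonds stand at 39% of their change in bond order. The blind forecast that the transition state would be central does not hold: the saddle point is early.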